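How far apart do two calculations put the barrier of this ring opening, and what do I allow on a next step of its kind?

Let us start from the drawing, `C[C@@H:2]1[N:5]([CH:3]=O)[CH2:9]1>>C/[CH:2]=[N:5]/[CH2:9][CH:3]=O`: the reactant is a three-membered ring of C2, N5 and C9, with a formyl group on N5, whose carbon is C3, a methyl group and one hydrogen on C2, drawn as a stereocentre, and two hydrogens on C9. In this step a carbon-carbon bond forms, a carbon-carbon bond breaks, a carbon-nitrogen bond breaks and a carbon-nitrogen single bond becomes a double bond; the steps of its class, steps that start from one molecule, taken from two public data sets and computed anew, all share this pattern of bonds between the same elements. Membership goes by the changing bonds and by which of them share an atom, not by what else the molecule bears; the largest member has 10 non-hydrogen atoms.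

Two bonds break and one forms. C2-C9 is a ring bond, and it breaks. N5-C3 ties the ring nitrogen to the formyl group, and it breaks too. The new bond C9-C3 joins the methylene end of the ring to that same formyl carbon. C2-N5, drawn single in the reactant, rises to a double bond. At the saddle point the reacting atoms form a ring of four atoms. The product `C/[CH:2]=[N:5]/[CH2:9][CH:3]=O` is an open chain with a new carbon-nitrogen double bond: C2 bears the methyl group and one hydrogen, N5 bears C9, and C9 bears C3 as an aldehyde group.

Gas phase, electronic energies, barriers from the minimum at the reactant end of the path; the geometries come from B3LYP-D3(BJ)/def2-SVP. -0.5 kcal/mol: by so much this step's barrier moves from M06-2X/def2-TZVP, 75.0 kcal/mol, to ωB97M-V/def2-TZVP, 74.5 kcal/mol. Among the 162 steps of its class computed alike the median move is -0.3 kcal/mol; between -1.4 kcal/mol and +1.0 kcal/mol lie eight of ten: this step lies inside that span. The class's median move is small, -0.3 kcal/mol, so it is the allowance that counts; for a next step of this class computed alike, add the class's median to its barrier at M06-2X/def2-TZVP and allow 1.3 kcal/mol either way for the barrier at ωB97M-V/def2-TZVP: of the steps counted, eight of ten or more bear that out. Taken as it is, this step's barrier at M06-2X/def2-TZVP misses the one at ωB97M-V/def2-TZVP by 0.5 kcal/mol; adding the median gives 74.7 kcal/mol and leaves 0.2 kcal/mol: within the allowance. This step belongs to the 162 steps counted.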